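Which bonds does this step make, and what stands at its reacting atoms?

In the drawing `FC(F)(F)[C:7]#[N+:4][S-:3].COC[C:8](c1ncco1)=[O:6]>>COC[C@@:8]1(c2ncco2)[C:7](C(F)(F)F)=[N:4][S:3][O:6]1`, a trifluoromethyl group sits on C7, while C8 carries a methoxymethyl group and an oxazole ring, joined through the ring carbon that lies between the ring nitrogen and the ring oxygen.

The step drawn here, read from left to right, is a 1,3-dipolar cycloaddition of a nitrile sulfide to a carbonyl group. This way round is one of two ways in which these two partners could add; calculation alone does not settle which way such partners take in an experiment.

The left side holds two molecules. The nitrile sulfide `FC(F)(F)[C:7]#[N+:4][S-:3]` is a chain of C7, N4 and S3, with a triple bond between C7 and N4, a formal positive charge on N4 and a formal negative charge on S3. Its partner `COC[C:8](=[O:6])c1ncco1` is a ketone, with C8 as the carbonyl carbon and O6 as the carbonyl oxygen. The right side holds one molecule, `COC[C@:8]1(c2ncco2)[O:6][S:3][N:4]=[C:7]1C(F)(F)F`, and it carries no formal charges. Two bonds form. C7-C8 joins the carbon end of the chain to the carbonyl carbon, and S3-O6 joins the sulfur end to the carbonyl oxygen. C8-O6 drops to a single bond. C7-N4 is drawn as a double bond in the product. The new ring has five members: two carbons, a nitrogen, a sulfur and an oxygen. In the product, C8 bears four different neighbours and is a stereocentre, drawn as one configuration.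

Electronic energies in the gas phase are used throughout; the two levels differ in how the energy is computed, not in the structures: the geometries are those of B3LYP-D3(BJ)/def2-SVP; reaction energies are differences between the separate, relaxed molecules of the two sides. From B3LYP-D3(BJ)/def2-SVP to B3LYP-D3(BJ)/def2-TZVP this step's reaction energy goes from -22.7 kcal/mol to -21.7 kcal/mol; the shift is +1.0 kcal/mol. For this class (63 counted steps), the median shift is +2.9 kcal/mol and eight of ten fall between +2.2 kcal/mol and +3.5 kcal/mol; this step is not among those counted; it lies under that span. Given a further step of the class, the class's rule gives that step's reaction energy at B3LYP-D3(BJ)/def2-TZVP as the one at B3LYP-D3(BJ)/def2-SVP plus 2.9 kcal/mol, usually to within 0.7 kcal/mol, that span's farthest reach from its median; the margin is on the shift between the two levels alone, not on how accurate either level is. Applied to this step, the rule turns -22.7 kcal/mol into -19.8 kcal/mol (plus 2.9 kcal/mol); the value computed at B3LYP-D3(BJ)/def2-TZVP is -21.7 kcal/mol; the difference, 1.9 kcal/mol, is outside the margin.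

How often such an estimate holds was counted on some computed cases of the class; for further cases it may hold less often.

With the geometries unchanged, a better level, ωB97M-V/def2-TZVP, gives this step a reaction energy of -35.3 kcal/mol.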